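`COC(=O)C[C:5]#[N+:1][S-:2].C/[CH:3]=[CH:9]\C=O`

Let us start with the bonds you have to make, C5-C9 and S2-C3, and you can read them off the reaction as drawn: `COC(=O)C[C:5]#[N+:1][S-:2].C/[CH:3]=[CH:9]\C=O>>COC(=O)C[C:5]1=[N:1][S:2][C@@H:3](C)[C@H:9]1C=O`. The step drawn here, read from left to right, is a 1,3-dipolar cycloaddition of a nitrile sulfide to an alkene. What stands on the left? The first molecule is the nitrile sulfide `COC(=O)C[C:5]#[N+:1][S-:2]`, a chain in which C5 is triple-bonded to N1 and N1 carries S2, with the positive formal charge on N1 and the negative one on S2. C5 also bears a methylene group, and that methylene bears a methyl ester. The second molecule is the unsaturated aldehyde `C/[CH:3]=[CH:9]\C=O`, with the double bond C9-C3. C3 bears a methyl group and a hydrogen, C9 bears the formyl group and a hydrogen, and you see methyl and formyl drawn cis. And on the right? You get one molecule, `COC(=O)C[C:5]1=[N:1][S:2][C@@H:3](C)[C@H:9]1C=O`, with a five-membered ring of C5, N1, S2, C3 and C9, closed by the two new bonds. Does any bond break outright? No: C9-C3 drops to a single bond, and C5-N1 is drawn double in the ring. Both formal charges are gone, and C3 and C9 are drawn as stereocentres. Reaction energies are differences between the separate, relaxed molecules of the two sides; the energies are electronic, in the gas phase; one set of geometries, optimised at B3LYP-D3(BJ)/def2-SVP, serves both levels. From B3LYP-D3(BJ)/def2-SVP to B3LYP-D3(BJ)/def2-TZVP this step's reaction energy goes from -44.4 kcal/mol to -41.1 kcal/mol; the shift is +3.3 kcal/mol. Within the class, over 792 counted steps, the median shift is +3.6 kcal/mol, with eight of ten between +2.7 kcal/mol and +4.7 kcal/mol; this step is among those counted and lies inside that span. For a further step of this class, add 3.6 kcal/mol to its reaction energy at B3LYP-D3(BJ)/def2-SVP to estimate the one at B3LYP-D3(BJ)/def2-TZVP, give or take 1.1 kcal/mol (how far that span reaches from its median); the margin tells how well the one level can stand in for the other in this class, not how accurate either is. Applied to this step, the rule turns -44.4 kcal/mol into -40.8 kcal/mol (plus 3.6 kcal/mol); the value computed at B3LYP-D3(BJ)/def2-TZVP is -41.1 kcal/mol; the two values lie 0.3 kcal/mol apart, inside the margin. This step's reaction energy is better taken from ωB97M-V/def2-TZVP, which on the same geometries gives -53.3 kcal/mol.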